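The step as drawn reads `[C@]12(CCCC(C)([C@@H]2CC[C@@](O)([C@@H]1Cc1c(O)cc([c:5]c1C)OC[CH:8]=[CH2:7])C)C)C>>C1C[C@@]2([C@H]([C@](C)(O)CC[C@H]2C(C1)(C)C)Cc1c(C)[c:5]2c(cc1O)OC[C@H:8]2[CH2:7])C`. C5 is the radical carbon of the arene ring. One ring neighbour of C5 carries a methyl group; the other carries the ether oxygen. From that oxygen a methylene group leads to C8, and C8 is doubly bonded to the terminal methylene carbon C7. The remaining ring positions hold a hydroxyl group, a hydrogen and a methylene link to a bicyclic tertiary alcohol.

The step is a closure of a five-membered ring by an aryl radical onto an allyl group.

Which bonds change? C8-C5 forms. C7-C8 turns into a single bond, and C7 is drawn as a methylene radical in the product. No bond is drawn as breaking.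

What does the double bond look like in the reactant? That structure has C7-C8 at 1.32 Å at the start of the path.

How far apart are C5 and C8 in the transition structure, and how long is the double bond there? The optimised structure shows C8-C5 at 2.32 Å in the transition state, alongside C7-C8 measuring 1.34 Å at the transition state.

And in the product? Its new ring holds C8-C5 measuring 1.52 Å at the product end, with the exocyclic C7-C8 measuring 1.48 Å at the end of the path.

How high is the barrier to this ring closure? The source of the energies and coordinates is OrbMol v2 (a neural network potential). Throughout, gas-phase electronic energy is meant, counted from the reactant-side minimum. For this closure the computation yields a barrier of 2.6 kcal/mol. A single starting conformer lies behind the barrier.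

Where does the step finish in energy? The ring closure comes with a reaction energy of -33.5 kcal/mol, from one end of the path to the other. The potential approximates ωB97M-V/def2-TZVPD.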